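Which bonds change when these two molecules react, and what barrier does the step carry? In the reaction as drawn, `C[C:4]#[N+:6][CH2-:7].CCS[CH:1]=[CH2:3]>>CCS[C@@H:1]1[CH2:7][N:6]=[C:4](C)[CH2:3]1`, a methyl group sits on C4 and an ethylsulfanyl group sits on C1. As drawn, from left to right, this step is a 1,3-dipolar cycloaddition of a nitrile ylide to an alkene.

In the ylide `[CH2-:7][N+:6]#[C:4]C`, C4 is joined by a triple bond to N6, which carries the formal positive charge. N6 is joined by a single bond to C7, a methylene end with the formal negative charge, and the two formal charges leave the molecule neutral overall. In the alkene `[CH2:3]=[CH:1]SCC`, C1 and C3 share the double bond. C1 bears one hydrogen and the sulfur of the ethylsulfanyl group, and C3 is a terminal methylene with two hydrogens. Neither molecule contains a ring.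

Two bonds form. The new bond C4-C3 links the carbon bearing the methyl group to the terminal methylene of the alkene, and the new bond C7-C1 links the methylene end of the ylide to the carbon bearing sulfur. C3-C1 drops to a single bond. The methyl group and the ethyl group on sulfur take part in no bond change.

New in the product `CCS[C@@H:1]1[CH2:7][N:6]=[C:4](C)[CH2:3]1` is a five-membered ring of four carbons and one nitrogen. The ring runs C1, C7, N6, C4, C3 and back to C1, so C3 stands between the carbon bearing sulfur and the carbon bearing the methyl group. C1 now bears the ethylsulfanyl group and one hydrogen, with its configuration drawn. C4 bears the methyl group and a double bond to N6, which carries no hydrogen and no formal charge, and C3 and C7 are ring methylenes.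

Gas phase, electronic energies, barriers from the separated molecules; the geometries come from B3LYP-D3(BJ)/def2-SVP. This step's barrier reads 2.1 kcal/mol at B3LYP-D3(BJ)/def2-SVP and 4.6 kcal/mol at ωB97M-V/def2-TZVP, a move by +2.5 kcal/mol. Among the 102 steps of its class computed alike the median move is +2.7 kcal/mol; between +2.2 kcal/mol and +3.2 kcal/mol lie eight of ten: this step lies inside that span. In eight of ten or more of these steps the class's median, added to the barrier at B3LYP-D3(BJ)/def2-SVP, gave the barrier at ωB97M-V/def2-TZVP to within 0.5 kcal/mol: on a next step of the class computed alike allow for that much. Held against this step: the sum, 4.8 kcal/mol, lies 0.2 kcal/mol from the barrier at ωB97M-V/def2-TZVP, 4.6 kcal/mol: inside the allowance.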